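`Br/[CH:3]=[CH:4]/[CH:9]=[CH2:5].FC(F)[CH:6]=[O:1]`

Six atoms make up the ring in which the bonds change: C3, C4, C9 and C5 of the diene `C=C/C=C/Br`, with C6 and O1 of the carbonyl compound `O=CC(F)F`. The whole step as drawn is `Br/[CH:3]=[CH:4]/[CH:9]=[CH2:5].FC(F)[CH:6]=[O:1]>>FC(F)[C@@H:6]1[CH2:5][CH:9]=[CH:4][C@@H:3](Br)[O:1]1`. C5-C6 forms and C3-O1 forms, closing the ring. C6-O1 drops to a single bond, C5-C9 drops to a single bond, C4-C3 drops to a single bond, and C9-C4 rises to a double bond.

What differs between the two reactions? The diene stays as it is, and the one change is the group on C6. In one member that group is difluoromethyl, as drawn above. In the other it is 2-chlorophenyl, with `[O:1]=[CH:6]c1ccccc1Cl` as the carbonyl compound. C6 gains a bond in this step, and the group sits on that very atom. That leaves several questions open. How high is the barrier with each group? What happens at C6, and what at the other end of the forming ring, at O1? How evenly do the two new bonds form, and where does the step end?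

How high is the barrier, then? Throughout, energies are given in electronic energy at ωB97M-V/def2-TZVP//B3LYP-D3(BJ)/def2-SVP in the gas phase and a barrier is counted from the separated molecules, unless something else is named. The members are compared by their exo transition states, and the endo ones are left out. Going from the 2-chlorophenyl member to the difluoromethyl member lowers the barrier in electronic energy above the separated molecules at ωB97M-V/def2-TZVP//B3LYP-D3(BJ)/def2-SVP in the gas phase by 5.4 kcal/mol, from 24.7 kcal/mol to 19.3 kcal/mol.

What has happened at the atom that carries the group? The group stands on C6. The bond to ask about next is C5-C6. C5-C6 at the transition state of the 2-chlorophenyl member, 2.07 Å, is longer than that bond at the transition state of the difluoromethyl member, 2.01 Å.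

And at the other end of the forming ring? There, O1 meets C3. C3-O1 at the transition state of the 2-chlorophenyl member, 1.96 Å, is shorter than that bond at the transition state of the difluoromethyl member, 2.11 Å.

How far have the two new bonds come? By bond order is meant the Wiberg bond order in the IAO basis, at B3LYP-D3(BJ)/def2-SVP. The mean share of their change in bond order that the two forming bonds have made at the transition state of the 2-chlorophenyl member, 42%, and that at the transition state of the difluoromethyl member, 37%, are about the same. Within the difluoromethyl member, C5-C6 is further along than C3-O1 at the transition state of the difluoromethyl member. As for position along the path, the transition state of the difluoromethyl member is early, and the transition state of the 2-chlorophenyl member is central.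

How evenly do the two bonds change? The synchronicity at the transition state of the 2-chlorophenyl member, 0.88, is larger than that at the transition state of the difluoromethyl member, 0.72.

Where does the step end? The reaction energy in electronic energy between the separate, relaxed molecules of the two sides at ωB97M-V/def2-TZVP//B3LYP-D3(BJ)/def2-SVP in the gas phase for the difluoromethyl member, -39.2 kcal/mol, is lower than that for the 2-chlorophenyl member, -31.9 kcal/mol.

What do the two barriers look like by the method that produced the geometries? For the same two reactions, the barrier in electronic energy above the separated molecules at B3LYP-D3(BJ)/def2-SVP in the gas phase for the 2-chlorophenyl member, 20.0 kcal/mol, is higher than that for the difluoromethyl member, 13.0 kcal/mol.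

Does the barrier go along with the C3-O1 distance at the transition state?

In this pair the lower barrier in electronic energy above the separated molecules at ωB97M-V/def2-TZVP//B3LYP-D3(BJ)/def2-SVP in the gas phase goes with the longer C3-O1 distance at the transition state.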